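`[Ru:3]<-1(=[CH:4]C)(<-[P](C2CCCCC2)(C2CCCCC2)C2CCCCC2)([Cl:2])([Cl:5])<-[CH2:6]=[CH:1]1CN(C(C(C)C)=O)c1occ(C)n1`

A: The organic partner is a terminal alkene, C1-C6, held on Ru3. Its C1 bears a methylene linked to the nitrogen of an isobutyryl amide, and that nitrogen also carries a methyloxazole. Ru3 also holds C4 by a double bond, and C4 carries a methyl group. The step runs `[Ru:3]<-1(=[CH:4]C)(<-[P](C2CCCCC2)(C2CCCCC2)C2CCCCC2)([Cl:2])([Cl:5])<-[CH2:6]=[CH:1]1CN(C(C(C)C)=O)c1occ(C)n1>>[Ru:3]1(<-[P](C2CCCCC2)(C2CCCCC2)C2CCCCC2)([Cl:2])([C@H:4]([CH2:6][C@@H:1]1CN(C(C(C)C)=O)c1nc(co1)C)C)[Cl:5]`.

B: What else sits on the metal?

A: The ligands on Ru3 at the start include tricyclohexylphosphine and two chloride ligands. An arrow in the drawing marks a ligand atom that lends electrons to the metal, and arrows from neighbouring carbons stand for one side-on hold.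

B: And what happens to the alkene and C4?

A: What happens here is a cycloaddition of a bound alkene to a ruthenium-carbon double bond. As drawn, C4-C6 forms; the side-on hold of the alkene gives way to a bond from C1 to Ru3. Though it is not drawn, at the end C6 is in contact with Ru3. The new ring holds Ru3, C4, C6 and C1.

B: Where does this step stand, and in which spin state?

A: This is one step of the cycle, from a complex taken as already formed. All three points were computed as singlets.

B: And the method?

A: Both energies and geometries stem from the neural network potential OrbMol v2; OrbMol v2 imitates ωB97M-V/def2-TZVPD, and a small network taught at this level on similar steps corrected both geometries and energies.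

B: Tell me about the forecast for this step.

A: The forecaster had the structures, the type of step, the method and a remark on the start, and no number. The forecaster reasoned that the strongly donating phosphine, opposite the alkene site, fed the metal enough electron density to support the new metal-carbon sigma bonds, though less well than a carbene-type donor. It expected the chlorides to move toward a more nearly trans arrangement as the ring formed, with little further reorganisation of the metallacycle. It judged that the unhindered terminal carbon C6 would attack C4 while C1 stayed on the metal, which placed the methyl and the amidomethyl arm on the carbons beside ruthenium, the sterically worse pattern. It reasoned that the amide and oxazole arm would offer only weak contacts and no firm hold in this step. It weighed the sigma bonds gained against the pi bonds lost and the ring strain, and it expected near thermoneutrality, perhaps very slightly uphill from the crowding beside the metal. It judged the barrier modest, as the metal already held both partners in position. It also expected a fairly late saddle point, given the near-neutral energy.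

B: What did the calculation find?

A: Counting starts at the starting form, in gas-phase electronic energy. The path crosses a saddle point 1.0 kcal/mol above the start. The barrier belongs to one initial conformer. Counted from the start, the final form is 3.9 kcal/mol lower. The product form faces a return barrier of 4.9 kcal/mol. One barrier of the step, forward or back, is near the method's error. The electronic energies hold no zero-point energy.

B: How do the atoms move along the path?

A: At the transition state C4-C6 is 2.22 Å, in the product form 1.59 Å. C1-C6 runs from 1.36 Å in the reactant form to 1.39 Å at the saddle point and to 1.58 Å in the product form. Ru3-C4 moves from 1.81 Å in the reactant form to 1.84 Å at the transition state and to 1.95 Å in the product form. Ru3-C1 passes from 2.15 Å in the transition structure to 1.95 Å in the product form. Ru3-C6 moves from 2.31 Å in the transition state to 2.20 Å in the product form. The angle Cl5-Ru3-Cl2 is 171° in the reactant form, 174° in the transition structure and 178° in the product form.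

B: How did the forecast fare?

A: On the barrier the forecaster named 7.5 kcal/mol, which is 6.5 kcal/mol too high. For end minus start the forecast was 1.0 kcal/mol, 4.9 kcal/mol too high. For C4-C6 at the saddle point the forecast came to 2.12 Å, 0.10 Å too short. The bond lengths put the saddle point earlier than the fairly late one that the forecaster expected.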